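`Br[C:6]#[N+:9][O-:4].O=C1C=C(Cl)C(=O)[CH:1]=[CH:2]1`

Let us draw the ring of atoms in which the bonds change. At the saddle point the reacting atoms form a ring of five: C1 and C2 from the quinone, and C6, N9 and O4 from the other partner. We have `Br[C:6]#[N+:9][O-:4]` on the left of the board, a chain of three atoms with a bromine on C6, a formal positive charge on N9 and a formal negative charge on O4. On the right we have `O=C1C=C(Cl)C(=O)[CH:1]=[CH:2]1`, a six-membered ring with two carbonyl groups and two carbon-carbon double bonds. One of these double bonds bears the chlorine. The other, C1-C2, bears only hydrogens, and that is the one that reacts.

What must happen, reading the drawings? C6-C1 forms and O4-C2 forms. C1-C2 drops to a single bond. The triple bond C6-N9 becomes the double bond of the product. What we get is `O=C1C=C(Cl)C(=O)[C@H:1]2[C:6](Br)=[N:9][O:4][C@@H:2]12`, in which C1 and C2 are shared between the old ring and a new five-membered one.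

Now we ask the question that a paper answers with a single number. How high is the barrier of this step, and how far does that number depend on the level at which we ask for it? The saddle point and the minima on both sides were optimised at one level only, B3LYP-D3(BJ)/def2-SVP, and every other level is a single point on those structures. Let us fix our convention: the level is B3LYP-D3(BJ)/def2-SVP in the gas phase and the energies are given in electronic energy, unless something else is named; a barrier is counted from the separated molecules.

We go through the levels by name, the larger basis set next and the other functional after that. For this cycloaddition, keeping the structures of the saddle point and of the minima on both sides as B3LYP-D3(BJ)/def2-SVP gave them, the barrier in electronic energy above the separated molecules in the gas phase is 2.3 kcal/mol at B3LYP-D3(BJ)/def2-SVP, 4.7 kcal/mol at B3LYP-D3(BJ)/def2-TZVP and 2.6 kcal/mol at PBE0-D3(BJ)/def2-SVP.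

What lies at the other end of the step? Here we find a reaction energy in electronic energy between the separate, relaxed molecules of the two sides at B3LYP-D3(BJ)/def2-SVP in the gas phase that comes to -39.3 kcal/mol. With the larger basis set we have a reaction energy in electronic energy between the separate, relaxed molecules of the two sides at B3LYP-D3(BJ)/def2-TZVP//B3LYP-D3(BJ)/def2-SVP in the gas phase that comes to -36.0 kcal/mol. The third level yields a reaction energy in electronic energy between the separate, relaxed molecules of the two sides at PBE0-D3(BJ)/def2-SVP//B3LYP-D3(BJ)/def2-SVP in the gas phase that comes to -45.6 kcal/mol.

Now the shifts against the geometry's own level, in the same order. For the basis set, going from B3LYP-D3(BJ)/def2-SVP to B3LYP-D3(BJ)/def2-TZVP//B3LYP-D3(BJ)/def2-SVP, in electronic energy in the gas phase, raises the barrier, counted from the separated molecules, by 2.4 kcal/mol. For the change of functional, going from B3LYP-D3(BJ)/def2-SVP to PBE0-D3(BJ)/def2-SVP//B3LYP-D3(BJ)/def2-SVP, in electronic energy in the gas phase, moves the barrier, counted from the separated molecules, by 0.4 kcal/mol, which counts as about the same. Outside that comparison, ωB97M-V/def2-TZVP, which benchmarks usually find more accurate, gives this step a reaction energy of -47.0 kcal/mol on the same geometries.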